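`C[CH:4](C)C.C=[C:1]=[N+:9](C)[O-:5]`

Let us begin with what has to happen: C4-H4 breaks, C4-C1 forms, O5-H4 forms, and N9-C1 drops to a single bond. Here is the reaction as drawn, with the labels on the reacting atoms: `C[CH:4](C)C.C=[C:1]=[N+:9](C)[O-:5]>>C=[C:1]([N:9](C)[OH:5])[C:4](C)(C)C`.

We take the partners one at a time. The first is a small hydrocarbon in which C4 carries three methyl groups and H4. The second is a short chain: a methylene end doubly bonded to C1, C1 doubly bonded to N9, and N9 bearing a methyl group and O5. The drawing puts a formal plus charge on N9 and a formal minus charge on O5. On the right of the arrow both formal charges are gone. C1 keeps its double bond to the methylene end and now carries N9 and C4. N9 keeps its methyl group and O5, and O5 now holds the former H4. So H4 has gone from C4 to O5, and C4 is now joined to C1. Two bonds form and one breaks, all in the same step.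

We fix our terms at the board: the charges are IAO charges and the bond orders are of Wiberg's kind, in the IAO basis. Now we have three things to ask of this step. Where along the path does the transition state lie? How high is the climb? And how do the three bonds stand against one another at the transition state? One more convention: energies are given in electronic energy at B3LYP-D3(BJ)/def2-SVP in the gas phase, unless something else is named, and a barrier is counted from the complex of the two partners.

Our eyes stay on H4, on the two heavy atoms it links, and on C1, the carbon that C4 has to reach. We put up a point near the start of the stretch. At 2% of the stretch of the path in which the bonds change the electronic energy at B3LYP-D3(BJ)/def2-SVP in the gas phase is 17.6 kcal/mol above the complex of the two partners, with C4-C1 at 2.62 Å (bond order 0.03), O5-H4 at 1.70 Å (0.07), C4-H4 at 1.09 Å (0.83).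

Now we move to the saddle point and read the same three bonds there. At 26% of that stretch the energy is 37.7 kcal/mol, with C4-C1 at 2.44 Å (bond order 0.30), O5-H4 at 1.19 Å (0.47), C4-H4 at 1.45 Å (0.39). At 26% of that stretch the path is not yet at its end: the energy there lies 65.6 kcal/mol above the minimum at the product end of the path. The step as a whole carries a reaction energy of -27.9 kcal/mol in electronic energy between the minima at the two ends of the path at B3LYP-D3(BJ)/def2-SVP in the gas phase.

How high, then, is the climb? The climb comes out as a 37.7 kcal/mol barrier in electronic energy above the complex of the two partners at B3LYP-D3(BJ)/def2-SVP in the gas phase. Beside it stands a 40.9 kcal/mol barrier in electronic energy above the complex of the two partners at ωB97M-V/def2-TZVP//B3LYP-D3(BJ)/def2-SVP in the gas phase.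

And where does the saddle point lie on the path? The transition state comes at 26% of the stretch of the path in which the bonds change, and judged by how far the bond changes have come, the transition state is central. As for the profile, the path has a single stage.

Now the three bonds against one another. At the transition state, C4-H4 and O5-H4 are about equally far along, and at the transition state, C4-C1 is less advanced than O5-H4. At the transition state, C4-H4 is further along than C4-C1. We add one more reading for each bond to the board. Bond by bond, C4-H4 is half changed at 24% of the stretch of the path in which the bonds change, O5-H4 is half changed at 25% of that stretch, and C4-C1 is half changed at 36% of that stretch.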